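`[C-:5]#[O+:2].C[N:8](O)[C:6](=O)O`

C5-C6 and N8-C5 are the two new bonds, N8-C6 is the bond that breaks, and the whole change stands on the board as `[C-:5]#[O+:2].C[N:8](O)[C:6](=O)O>>C[N:8](O)[C:5](=[O:2])[C:6](=O)O`. Let us read it slowly. On the left, carbon monoxide is C5 triply bonded to O2, with a formal negative charge on C5 and a formal positive charge on O2. Its partner carries a methyl group and a hydroxyl group on N8, and N8 is joined directly to the carboxyl carbon C6. On the right, C5 stands between N8 and C6 and carries O2 as a carbonyl oxygen. C5-O2 is drawn as a triple bond on the left and as a double bond on the right.

At the saddle point three of the four labelled atoms form a ring, and a bond that changes lies outside it. That saddle point and the minima on both sides come from an optimisation at B3LYP-D3(BJ)/def2-SVP, the geometry's own level. B3LYP/def2-SVP, M06-2X/def2-TZVP and ωB97M-V/def2-TZVP are single points on those same geometries. Two things are open for us. What does each of these other levels do to the barrier of this step? And how high does the saddle point stand at each level?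

What follows is electronic energy at B3LYP-D3(BJ)/def2-SVP in the gas phase wherever nothing else is named, with each barrier counted from the separated molecules.

We begin with the level that shares the basis set of the geometry's own level. Set against B3LYP-D3(BJ)/def2-SVP, B3LYP/def2-SVP//B3LYP-D3(BJ)/def2-SVP raises the barrier, counted from the separated molecules, by 3.1 kcal/mol, both in electronic energy in the gas phase. Now we go to the two levels in the other basis set, one functional and then the other. Set against B3LYP-D3(BJ)/def2-SVP, M06-2X/def2-TZVP//B3LYP-D3(BJ)/def2-SVP raises the barrier, counted from the separated molecules, by 8.4 kcal/mol, both in electronic energy in the gas phase. The remaining functional in that basis set comes next. Set against B3LYP-D3(BJ)/def2-SVP, ωB97M-V/def2-TZVP//B3LYP-D3(BJ)/def2-SVP raises the barrier, counted from the separated molecules, by 7.9 kcal/mol, both in electronic energy in the gas phase.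

With the shifts on the board, we write down the barriers themselves in the same order of levels, starting from the geometry's own. In the calculation, the barrier in electronic energy above the separated molecules in the gas phase, always with the saddle point and the minima on both sides as optimised at B3LYP-D3(BJ)/def2-SVP, comes to 51.3 kcal/mol at B3LYP-D3(BJ)/def2-SVP, 54.5 kcal/mol at B3LYP/def2-SVP, 59.7 kcal/mol at M06-2X/def2-TZVP and 59.2 kcal/mol at ωB97M-V/def2-TZVP.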